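`CC(=O)/[CH:6]=[N+:2](/C)[O-:7].CN(C)[CH:4]=[CH2:3]`

Five atoms make up the ring in which the bonds change: C6, N2 and O7 on one partner, C3 and C4 on the other. The reaction as drawn is `CC(=O)/[CH:6]=[N+:2](/C)[O-:7].CN(C)[CH:4]=[CH2:3]>>CC(=O)[C@@H:6]1[N:2](C)[O:7][CH2:3][C@@H:4]1N(C)C`. As drawn, from left to right, this step is a 1,3-dipolar cycloaddition of a nitrone to an alkene. In the nitrone, C6 carries an acetyl group and a hydrogen and is double-bonded to N2. N2 bears a methyl group and the formal positive charge, and O7, bonded to N2, bears the formal negative charge. In the alkene, C4 carries the dimethylamino group and C3 is a methylene end. The drawing joins C6 to C4 and O7 to C3, so two new bonds close a five-membered ring. C6-N2 drops to a single bond, and C4-C3 drops to a single bond. The bond N2-O7 is drawn single on both sides. In the product, N2 and O7 carry no formal charge, C3 lies between O7 and C4, and the acetyl and dimethylamino groups stand on the neighbouring ring carbons C6 and C4. Both of these carbons are drawn as stereocentres. The transition state treated here is exo, with the dimethylamino group as the reference group, and s-trans at the carbonyl group on C6.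

Tracing the path calls for energies and bond orders. Unless the sentence names something else, read every energy as electronic energy at B3LYP-D3(BJ)/def2-SVP in the gas phase and every barrier as measured from the complex of the two partners. Bond orders are Wiberg bond orders in the IAO basis and charges are IAO charges. The atoms to watch are O7 with C3 and C6 with C4. At 24% of the stretch of the path in which the bonds change, the electronic energy at B3LYP-D3(BJ)/def2-SVP in the gas phase is 16.6 kcal/mol above the complex of the two partners, with C6-C4 at 2.62 Å (bond order 0.11), O7-C3 at 2.22 Å (0.19).

Where does the transition state lie? The transition state comes at 50% of the stretch of the path in which the bonds change. What distances and bond orders do C6-C4 and O7-C3 have there? At 50% of the stretch of the path in which the bonds change, the electronic energy at B3LYP-D3(BJ)/def2-SVP in the gas phase is 22.9 kcal/mol above the complex of the two partners, with C6-C4 at 2.34 Å (bond order 0.31), O7-C3 at 1.90 Å (0.50). How far have the two forming bonds come at that saddle point? The two forming bonds have made 43% of their change in bond order at the transition state, on average: by that measure (under 40% early, over 60% late) it is central; where it lies on the way, in per cent of the stretch, is another measure. How high is the barrier? The saddle point carries a 22.9 kcal/mol barrier above the complex of the two partners, in electronic energy at B3LYP-D3(BJ)/def2-SVP in the gas phase. The same geometry carries a 27.4 kcal/mol barrier above the complex of the two partners, in electronic energy at ωB97M-V/def2-TZVP//B3LYP-D3(BJ)/def2-SVP in the gas phase. The path has a single stage.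

What distances do C6-C4 and O7-C3 reach toward the close of the stretch? At 97% of the stretch of the path in which the bonds change, the electronic energy at B3LYP-D3(BJ)/def2-SVP in the gas phase is 0.8 kcal/mol below the complex of the two partners, with C6-C4 at 1.76 Å (bond order 0.80), O7-C3 at 1.45 Å (0.94). The point at 97% of that stretch is not the path's end: its energy stands 7.7 kcal/mol above the minimum at the product end of the path. The step as a whole has a reaction energy of -8.5 kcal/mol between the minima at the two ends of the path, in electronic energy at B3LYP-D3(BJ)/def2-SVP in the gas phase.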